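`CS[C:6](=[S:9])[O:1][C:5](C)(C)[CH2:4]COC(C)=O>>CS[C:6]([SH:9])=[O:1].CC(=O)OC[CH:4]=[C:5](C)C`

`CS[C:6](=[S:9])[O:1][C:5](C)(C)[CH2:4]C(=O)C(F)(F)F>>CS[C:6]([SH:9])=[O:1].C[C:5](C)=[CH:4]C(=O)C(F)(F)F`

Each of the two reactions drawn here, read from left to right, is a Chugaev elimination.

The single change between the two structures stands on C4: the acetoxymethyl member has an acetoxymethyl group there, the trifluoroacetyl member a trifluoroacetyl group. Each reactant is a methyl xanthate of a tertiary alcohol. C6 carries a methylthio group, a double bond to S9 and a single bond to O1, and O1 leads to C5, a carbon with two methyl groups and a bond to C4. C4 holds H4 and the varied group, which thus sits directly on a reacting atom. In the acetoxymethyl member a methylene carbon is the atom bonded to C4, with the acetate oxygen beyond it; in the trifluoroacetyl member a carbonyl carbon is bonded to C4, with the trifluoromethyl group beyond it.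

In both members H4-S9 forms, H4-C4 breaks and C5-O1 breaks. C4-C5 rises to a double bond, O1-C6 rises to a double bond and C6-S9 drops to a single bond. The reacting atoms H4, S9, C6, O1, C5 and C4 form a ring of six atoms at the transition state.

Each reaction gives two products. One is common to both members: a thiocarbonate in which C6 holds the methylthio group, a double bond to O1 and a single bond to S9, which bears the former H4. The other is an alkene with two methyl groups on C5: an allylic acetate from the acetoxymethyl member, and from the trifluoroacetyl member a trifluoromethyl ketone with its carbonyl carbon on C4.

No lower barrier is named where the two lie within 1.0 kcal/mol; no structure is optimised anew in the solvent model: the geometries are the gas-phase ones; the kind of energy and the level stay the same throughout: electronic energy, at B3LYP-D3(BJ)/def2-SVP; for either member a barrier is the height above the reactant at its lowest located minimum.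

The acetoxymethyl member comes to a barrier of 28.8 kcal/mol in the gas phase, the trifluoroacetyl member to one of 26.5 kcal/mol: the trifluoroacetyl member has the lower barrier, by 2.3 kcal/mol.

In a conductor-like polarizable continuum model of toluene the barrier is 27.4 kcal/mol for the acetoxymethyl member and 25.8 kcal/mol for the trifluoroacetyl member: the two lie 1.6 kcal/mol apart, and the trifluoroacetyl member has the lower barrier.

Going from the gas phase to the conductor-like model of toluene, the barrier of the acetoxymethyl member moves by -1.4 kcal/mol, that of the trifluoroacetyl member by -0.7 kcal/mol; the gap, the trifluoroacetyl member's barrier less the acetoxymethyl member's, goes from -2.3 kcal/mol to -1.6 kcal/mol: a move of 0.7 kcal/mol.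

Over 117 counted pairs, made of 137 reactions of this class, the sizes of the moves have these medians: 0.8 kcal/mol for a barrier, 0.3 kcal/mol for a gap; for eight of ten gaps the move is 0.7 kcal/mol or less; 85 of the pairs have a gap that is called in the gas phase: in the conductor-like model of toluene the order is kept in 78 of these, turned round in none and too close to call in 7; this pair is one of those counted.

When a further pair of the class is taken up, the estimate of the gap in the conductor-like model of toluene is the gap in the gas phase, to within 0.7 kcal/mol in eight cases of ten; against a gap's 0.3 kcal/mol, a barrier's own median move is 0.8 kcal/mol: twice as much or more; these numbers are on the change of medium alone, not on how true the continuum model is.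

This pair's own move of the gap, 0.7 kcal/mol, lies within the 0.7 kcal/mol that covers eight cases of ten; and the order stands: the lower barrier is the trifluoroacetyl member's in the gas phase and in the conductor-like model of toluene.

How often such an estimate holds was counted on some computed cases of the class; for further cases it may hold less often.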